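Look at the groups on the reacting atoms in `C1CC1[N+:1](=[CH2:8])[O-:5].FC(F)(F)[N:2]=[CH2:3]>>FC(F)(F)[N:2]1[CH2:8][N:1](C2CC2)[O:5][CH2:3]1`: a cyclopropyl ring stands on N1, a trifluoromethyl group stands on N2, and the two carbons that react, C8 and C3, are bare methylene ends. As drawn, from left to right, this step is a 1,3-dipolar cycloaddition of a nitrone to an imine. The nitrone brings three reacting atoms in a row. C8 is double-bonded to N1, and N1 is single-bonded to O5. N1 carries the formal positive charge and O5 the formal negative one. The third substituent on N1 is the cyclopropyl ring, attached through its one ring carbon that bears a single hydrogen. The imine brings two reacting atoms, N2 double-bonded to C3. N2 holds the carbon with the three fluorines, and C3 carries two hydrogens, as C8 does. Two new bonds form: C8-N2 joins the methylene end of the nitrone to the imine nitrogen, and O5-C3 joins the nitrone oxygen to the imine carbon. C8-N1 drops to a single bond, and N2-C3 drops to a single bond. The N1-O5 link is a single line on both sides of the arrow. At the saddle point the five reacting atoms stand in a ring, and this transition state is the endo one. What is new in the product is a saturated five-membered ring of two nitrogens, one oxygen and two methylene carbons. C8 now stands between N1 and N2, C3 stands between N2 and O5, and N1 and O5 are neutral. Electronic energies in the gas phase, barriers from the complex of the two partners; both levels on geometries from B3LYP-D3(BJ)/def2-SVP. The two molecules first bind to a complex that lies 11.3 kcal/mol below them at B3LYP-D3(BJ)/def2-SVP; from the separated molecules the saddle point stands at 0.4 kcal/mol: the barriers here count from the complex, where the climb starts. The depth of the complex is no sharp number here: in a double-zeta basis close partners borrow each other's basis functions, and that lowers both the complex and the transition state by a few kcal/mol against the separated molecules. At B3LYP-D3(BJ)/def2-SVP this step's barrier is 11.7 kcal/mol, at B3LYP-D3(BJ)/def2-TZVP 14.1 kcal/mol: a move by +2.4 kcal/mol. Among the 53 steps of its class computed alike the median move is +2.4 kcal/mol; between +1.5 kcal/mol and +2.9 kcal/mol lie eight of ten: this step lies inside that span. What to allow for on a next step of this class computed alike: 0.9 kcal/mol around the barrier at B3LYP-D3(BJ)/def2-SVP with the class's median added, as in eight of ten or more of these steps. For this step too the sum came within the allowance: 14.1 kcal/mol, 0.0 kcal/mol from its barrier at B3LYP-D3(BJ)/def2-TZVP; without the median added the miss is 2.4 kcal/mol; this step is itself among the 53 steps counted.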